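Start with what you can read off the drawing, the groups on and next to the atoms that react: `Br[C:5]([CH:8]=[CH2:9])=[CH2:3].CC1(C)CC(C)(C)[C:6]1=[S:7]>>CC1(C)CC(C)(C)[C:6]12[CH2:9][CH:8]=[C:5](Br)[CH2:3][S:7]2`. As drawn, from left to right, this step is a hetero-Diels-Alder reaction of a diene with a thiocarbonyl compound. What do you see on the left? The diene `[CH2:9]=[CH:8][C:5](=[CH2:3])Br` is a chain of four carbons, C3, C5, C8 and C9, with a methylene end at C3 and another at C9. Bromine sits on C5, next to the end at C3, and C8, next to the end at C9, carries one hydrogen. Its partner `CC1(C)CC(C)(C)[C:6]1=[S:7]` is a thiocarbonyl compound: C6 holds the double bond to the sulfur S7 and is itself a member of a four-membered carbon ring. What flanks C6? Two ring carbons, each with two methyl groups, and a methylene joins these two to complete the ring. On the right stands one molecule, `CC1(C)CC(C)(C)[C:6]12[CH2:9][CH:8]=[C:5](Br)[CH2:3][S:7]2`. Which bonds are new? C9-C6 forms, and C3-S7 forms. Which are gone? Three double bonds: C5-C3 drops to a single bond, C9-C8 drops to a single bond, and C6-S7 drops to a single bond, while C8-C5 rises to a double bond. The six-membered ring of the product runs through C6, C9, C8, C5, C3 and S7, and C6 is the one atom it shares with the four-membered ring. Both levels are run on one set of geometries, from B3LYP-D3(BJ)/def2-SVP; a reaction energy is the difference between the separate, relaxed molecules of the two sides; the energies are electronic, in the gas phase. At B3LYP/def2-SVP this step's reaction energy is -21.5 kcal/mol; at B3LYP-D3(BJ)/def2-SVP it is -34.3 kcal/mol; the shift is -12.8 kcal/mol. In this class, with 160 steps counted, the same change of level shifts the reaction energy by -11.5 kcal/mol in the median, by -14.2 kcal/mol to -7.9 kcal/mol in eight of ten; this step is among those counted and lies inside that span. Given a further step of the class, its reaction energy at B3LYP/def2-SVP less 11.5 kcal/mol stands for the one at B3LYP-D3(BJ)/def2-SVP, with a margin of 3.6 kcal/mol, that span's farthest reach from its median; such a margin covers the move from one level to the other and says nothing of the error left at the second. For this step the rule yields -21.5 kcal/mol less 11.5 kcal/mol, that is -33.0 kcal/mol, against -34.3 kcal/mol at B3LYP-D3(BJ)/def2-SVP, 1.3 kcal/mol away, inside the margin; the rule aside, 12.8 kcal/mol separates the value at B3LYP/def2-SVP from the value at B3LYP-D3(BJ)/def2-SVP.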